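`Cl[C:5]([CH:9]=[CH2:1])=[CH2:2].O=[N+]([O-])/[CH:4]=[CH:3]/C(F)(F)F`

When we swap the group on C5 of this diene, what else changes from member to member along with the barrier?

Let us put one member on the board and read it from the left, the chloro member: `Cl[C:5]([CH:9]=[CH2:1])=[CH2:2].O=[N+]([O-])/[CH:4]=[CH:3]/C(F)(F)F>>O=[N+]([O-])[C@@H:4]1[CH2:1][CH:9]=[C:5](Cl)[CH2:2][C@H:3]1C(F)(F)F`. The diene `Cl[C:5]([CH:9]=[CH2:1])=[CH2:2]` has a chain of four carbons, C2, C5, C9 and C1, with a double bond at each end of the chain. Both C1 and C2 are methylene ends, and chlorine stands on C5. Its partner `O=[N+]([O-])/[CH:4]=[CH:3]/C(F)(F)F` has a double bond between C4 and C3, a nitro group on C4 and a trifluoromethyl group on C3.

Two bonds form, C1-C4 and C2-C3, and the reacting atoms make a ring of six atoms: C1, C9, C5, C2, C3 and C4. The product is `O=[N+]([O-])[C@@H:4]1[CH2:1][CH:9]=[C:5](Cl)[CH2:2][C@H:3]1C(F)(F)F`. In the same step, C9-C5 rises to a double bond, while C1-C9, C5-C2 and C4-C3 each drop to a single bond. The nitro group stays on C4 and the trifluoromethyl group stays on C3, now on neighbouring ring carbons. The chlorine stays on C5, at one end of the new ring double bond.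

All five members share these two new bonds and this ring of six atoms, and the labels stay the same throughout. The partner with the nitro group is also common to all of them. What we vary is the group on C5 of the diene. Here are the five dienes: the chloro diene `C=CC(=C)Cl`, the methoxy diene `C=CC(=C)OC`, the methyl diene `C=CC(=C)C`, the bromo diene `C=CC(=C)Br` and the fluoro diene `C=CC(=C)F`.

Where does that group stand relative to the reacting atoms? C5 is an inner carbon of the diene, and it forms neither of the new bonds. It is bonded directly to C2, and it stands two bonds away from C1. The two new bonds therefore differ as drawn. C2-C3 closes next to the carbon with the varied group, and C1-C4 closes at the other end of the diene.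

We can also sort the members by the atom that joins the group to C5. That atom is a halogen in the chloro, bromo and fluoro members, an oxygen in the methoxy member and a carbon in the methyl member. That gives us three drawn groups to keep in view.

Now we need energies, and we fix the convention once: energies are given in electronic energy at ωB97M-V/def2-TZVP//B3LYP-D3(BJ)/def2-SVP in the gas phase and a barrier is counted from the separated molecules, unless something else is named. How high is the barrier in each member, and how do our three drawn groups fall along it? Across the five dienes, in rising order of the barrier in electronic energy above the separated molecules at ωB97M-V/def2-TZVP//B3LYP-D3(BJ)/def2-SVP in the gas phase: the methoxy member, 11.1 kcal/mol, and the methyl member, 11.3 kcal/mol, about the same; the chloro member, 12.8 kcal/mol, and the bromo member, 12.9 kcal/mol, and the fluoro member, 13.1 kcal/mol, about the same. The series covers a range of 2.0 kcal/mol between the lowest and the highest value of the barrier in electronic energy above the separated molecules at ωB97M-V/def2-TZVP//B3LYP-D3(BJ)/def2-SVP in the gas phase in the series.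

We now try other quantities against that sequence, one at a time, and write each beside it on the board. The plainest candidate comes from the two ends of the reaction, with no transition state involved. Does the reaction energy go along with the barrier? For the same five reactions, in rising order of the reaction energy in electronic energy between the separate, relaxed molecules of the two sides at ωB97M-V/def2-TZVP//B3LYP-D3(BJ)/def2-SVP in the gas phase: the methyl member, -55.6 kcal/mol, and the methoxy member, -55.4 kcal/mol, and the bromo member, -55.2 kcal/mol, and the chloro member, -55.1 kcal/mol, about the same; the fluoro member, -53.7 kcal/mol.

Next we turn to the saddle point itself. We want to talk about how the bonds change there, so we need one definition: by bond order is meant the Wiberg bond order in the IAO basis, at B3LYP-D3(BJ)/def2-SVP. Where on the way from the reactants to the product does the transition state stand? The calculation places it clearly: the transition state is early in all five members. How far have the new bonds come on average? Take two of our drawn groups side by side: the two forming bonds have made 31% of their change in bond order on average at the transition state of the methyl member, and the two forming bonds have made 32% of their change in bond order on average at the transition state of the methoxy member.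

An average can hide a difference between the two bonds, and we have already seen that they differ as drawn. So we take the two distances separately, beginning with the bond at the other end of the diene from the varied group. Across the five transition states, in rising order of the length of C1-C4 at the transition state: the bromo member, 2.46 Å, and the methyl member, 2.46 Å, and the chloro member, 2.48 Å, and the fluoro member, 2.48 Å, about the same; the methoxy member, 2.57 Å.

What about the new bond next to C5? For the same five structures, in rising order of the length of C2-C3 at the transition state: the methoxy member, 2.07 Å; the fluoro member, 2.13 Å, and the methyl member, 2.13 Å, and the chloro member, 2.14 Å, and the bromo member, 2.15 Å, about the same.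

How evenly do the two bonds change in each member? One number per member can carry that question, and we write it under the two lengths. In rising order of the synchronicity at the transition state: the methoxy member, 0.57; the fluoro member, 0.73, and the chloro member, 0.74, and the methyl member, 0.74, and the bromo member, 0.75, about the same.

Which of the two new bonds has come further, member by member? We return to the member we drew at the start: at the transition state of the chloro member, C1-C4 is less advanced than C2-C3. Its two distances go on the board beside that statement: C1-C4 at the transition state of the chloro member, 2.48 Å, is longer than C2-C3, 2.14 Å.

Now we look at the member with oxygen on C5, on its own. In the optimised structure, C2-C3 at the transition state of the methoxy member, 2.07 Å, is shorter than C1-C4, 2.57 Å, and at the transition state of the methoxy member, C2-C3 is further along than C1-C4.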